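In `C/[CH:9]=[CH:5]/[CH:8]=[CH:6]/Cl.N#C[C:7]#[CH:1]>>C[C@@H:9]1[CH:5]=[CH:8][C@H:6](Cl)[C:7](C#N)=[CH:1]1`, a methyl group sits on C9, a chlorine atom on C6 and a cyano group on C7, while C1 carries one hydrogen and no other group.

The step drawn here, read from left to right, is a Diels-Alder reaction with an alkyne as the dienophile.

What is each molecule on the left? The diene `C/[CH:9]=[CH:5]/[CH:8]=[CH:6]/Cl` is an open chain of five carbons, with one double bond between C9 and C5 and another between C8 and C6, both drawn trans. The alkyne `[CH:1]#[C:7]C#N` has its triple bond between C1 and C7, and the cyano group adds a second triple bond, from carbon to nitrogen.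

What stands on the right? The product `C[C@@H:9]1[CH:5]=[CH:8][C@H:6](Cl)[C:7](C#N)=[CH:1]1` is a single molecule built on a six-membered carbon ring, which runs C9, C5, C8, C6, C7, C1 and back to C9. It has two ring double bonds, one between C5 and C8 and one between C7 and C1.

Which bonds are new, and which are gone? C9-C1 forms and C6-C7 forms, and each new bond joins one end of the diene to one alkyne carbon. No bond breaks. C5-C8 rises to a double bond, C9-C5 and C8-C6 each drop to a single bond, and C1-C7 drops to a double bond.

What do the two diene ends become? C9 and C6 each have four different neighbours in the product, and each is drawn with a defined configuration.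

The geometries come from B3LYP-D3(BJ)/def2-SVP and stay the same at both levels; electronic energies in the gas phase are used throughout; by reaction energy is meant the difference between the separate, relaxed molecules of the two sides. This step's reaction energy is -55.7 kcal/mol at B3LYP/def2-SVP and -64.3 kcal/mol at B3LYP-D3(BJ)/def2-SVP: the reaction energy shifts by -8.6 kcal/mol. For this class (121 counted steps), the shift has a median of -8.6 kcal/mol, eight of ten from -10.8 kcal/mol to -6.9 kcal/mol; this step is among those counted and lies inside that span. On a further step of the class, take 8.6 kcal/mol off the value at B3LYP/def2-SVP, and the result estimates its reaction energy at B3LYP-D3(BJ)/def2-SVP, usually to within 2.2 kcal/mol, as far as that span reaches from the median; what the margin covers is the shift's spread among the counted steps, not the error of either level. On this step -55.7 kcal/mol less 8.6 kcal/mol gives -64.3 kcal/mol, which is the value computed at B3LYP-D3(BJ)/def2-SVP to the tenth.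

How often such an estimate holds was counted on some computed cases of the class; for further cases it may hold less often.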